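The step as drawn is `CC/[CH:2]=[CH:7]/[CH+]/[CH:1]=[CH:8]/C>>CC[C@@H:2]1[C@@H:8](C)[CH+:1]C=[CH:7]1`. An ethyl group sits on C2 and a methyl group on C8, and each of these two end carbons also carries one hydrogen. The formal positive charge stands on the unlabelled carbon between C1 and C7.

The step drawn here, read from left to right, is a 4 pi electrocyclic ring closure of a pentadienyl cation.

Which bonds have to change? C8-C2 forms, and it closes a five-membered ring of C2, C8, C1, C7 and the unlabelled carbon. C8-C1 and C7-C2 each drop to a single bond, and the bond between C7 and the unlabelled carbon rises to a double bond. In the product, the formal positive charge stands on C1.

How long is the new bond at the saddle point? The optimised transition state has a C8-C2 distance of 2.08 Å at the transition state, and the path ends with a C8-C2 distance of 1.55 Å at the product end of the path.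

How far has each bond come by then? The charges are IAO charges and the bond orders are of Wiberg's kind, in the IAO basis, at B3LYP-D3(BJ)/def2-SVP. The new bond shows a bond order of 0.45 for C8-C2 at the transition state, and C8-C2 stands at 42% of its change in bond order. The two drawn double bonds show a bond order of 1.34 for C8-C1 and a bond order of 1.33 for C7-C2.

What happens to the charge on the two carbons that are joining? For the methyl-bearing end, the calculation sets a charge of 0.04 e on C8 at the reactant end of the path beside a charge of -0.04 e on C8 at the transition state. The ethyl-bearing end has a charge of 0.04 e on C2 at the reactant end of the path beside a charge of -0.03 e on C2 at the transition state.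

Where between reactant and product does this structure lie, and does anything else happen along the way? The transition state is central, and the path has a single stage.

How high is the climb, and where does the step end? The level is PBE0-D3(BJ)/def2-TZVP//B3LYP-D3(BJ)/def2-SVP in the gas phase and the energies are given in free energy (low modes after Grimme, 1 atm), unless something else is named; a barrier is counted from the reactant at its lowest located minimum. Reaching the transition state takes a barrier of 16.7 kcal/mol in free energy (low modes after Grimme, 1 atm) above the reactant at its lowest located minimum at PBE0-D3(BJ)/def2-TZVP//B3LYP-D3(BJ)/def2-SVP in the gas phase. The step ends with a reaction energy in free energy (low modes after Grimme, 1 atm) between the separate, relaxed molecules of the two sides at PBE0-D3(BJ)/def2-TZVP//B3LYP-D3(BJ)/def2-SVP in the gas phase that comes to 1.5 kcal/mol.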